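`c1csc([C:4]#[N+:5][O-:3])c1.COC(=O)[C:1]#[C:7]C(F)(F)F`

Start with what sits on the atoms that react. On one partner, C4 carries a thiophene ring, joined through the ring carbon next to sulfur, and C4 is triple-bonded to N5. N5 carries a formal plus charge and is bonded to O3, which carries a formal minus charge. On the other partner, C1 and C7 are the two ends of a triple bond. C1 carries a methyl ester group and C7 carries a trifluoromethyl group, so both alkyne carbons are substituted and neither bears a hydrogen. The reaction as drawn is `c1csc([C:4]#[N+:5][O-:3])c1.COC(=O)[C:1]#[C:7]C(F)(F)F>>COC(=O)[c:1]1[c:4](-c2cccs2)[n:5][o:3][c:7]1C(F)(F)F`. As drawn, from left to right, this step is a 1,3-dipolar cycloaddition of a nitrile oxide to an alkyne.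

Two bonds form: C4-C1 and O3-C7. With that pairing, the ester-bearing carbon C1 ends up bonded to the thiophene-bearing carbon C4, and the trifluoromethyl-bearing carbon C7 ends up bonded to oxygen. The product has a five-membered ring with a nitrogen and an oxygen side by side. C4-N5 and C1-C7 are drawn as triple bonds on the left and as bonds of that ring on the right. The ester group, the trifluoromethyl group and the thiophene ring stay on the carbons that carried them at the start, and the ester is drawn the same on both sides.

Now for the ground rules of the numbers. Here the level is B3LYP-D3(BJ)/def2-SVP in the gas phase, energies are told in electronic energy and a barrier is measured from the complex of the two partners, save where something else is named. Bond orders are Wiberg bond orders in the IAO basis. The path has a single stage.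

Take C4-C1 and O3-C7, the two bonds that the product needs, and read their lengths. The point at 2% of the stretch of the path in which the bonds change has an electronic energy at B3LYP-D3(BJ)/def2-SVP in the gas phase of 8.2 kcal/mol above the complex of the two partners, with 2.61 Å for C4-C1 (bond order 0.05), 2.38 Å for O3-C7 (0.09).

Where does the transition state lie? The transition state comes at 29% of the stretch of the path in which the bonds change.

How high does it stand? The climb to it comes out as a barrier of 12.3 kcal/mol above the complex of the two partners, in electronic energy at B3LYP-D3(BJ)/def2-SVP in the gas phase. Beside that stands a barrier of 13.2 kcal/mol above the complex of the two partners, in electronic energy at ωB97M-V/def2-TZVP//B3LYP-D3(BJ)/def2-SVP in the gas phase.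

Is this transition state early or late? At the transition state the two forming bonds stand, on average, at 19% of their change in bond order; under 40% counts as early and over 60% as late, so it is early; the per cent of the stretch measures something else, the place on the way.

Then C4-C1 and O3-C7 are the bonds to read again. The point at 74% of the stretch of the path in which the bonds change has an electronic energy at B3LYP-D3(BJ)/def2-SVP in the gas phase of 20.1 kcal/mol below the complex of the two partners, with 1.73 Å for C4-C1 (bond order 0.88), 1.69 Å for O3-C7 (0.81). The path goes on beyond the point at 74% of that stretch: the energy there is still 52.8 kcal/mol above the minimum at the product end of the path. The whole step carries a reaction energy of -72.9 kcal/mol between the minima at the two ends of the path, in electronic energy at B3LYP-D3(BJ)/def2-SVP in the gas phase.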